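`[CH2:7]=[N+:3]=[N-:4].O=[N+]([O-])/[CH:5]=[CH:8]/C1CC1>>O=[N+]([O-])[C@H:5]1[CH2:7][N:3]=[N:4][C@@H:8]1C1CC1`

`[CH2:7]=[N+:3]=[N-:4].CC(C)(C)/[CH:8]=[CH:5]/[N+](=O)[O-]>>CC(C)(C)[C@@H:8]1[N:4]=[N:3][CH2:7][C@H:5]1[N+](=O)[O-]`

The two reactions shown share their class: either one, taken from left to right as drawn, is a 1,3-dipolar cycloaddition of a diazo compound to an alkene.

The cyclopropyl member and the tert-butyl member have the same diazo compound on the left-hand side, its methylene carbon C7 bonded to N3 and N3 bonded to N4. Beside it, in both, stands an alkene whose carbons are C5 and C8, with a nitro group on C5. The left-hand side of each reaction holds two separate molecules. The right-hand side holds one molecule, built on a five-membered ring that runs C5, C7, N3, N4, C8 and back to C5. The new bonds are C7-C5 and N4-C8. C7-N3 drops to a single bond, and so does the alkene bond C5-C8. On the left-hand side N3 bears a positive and N4 a negative formal charge; in the ring neither atom bears one. The group that is changed stands on C8. In the cyclopropyl member, C8 carries a cyclopropyl ring, attached through one of its three carbons; in the tert-butyl member, it carries a tert-butyl group, attached through its quaternary carbon. The group sits directly on an atom whose bonds change: on the left-hand side on an alkene carbon, on the right-hand side on the ring carbon bonded to N4 and C5.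

One definition serves both members: right-hand side less left-hand side, taken between the separate, relaxed molecules of the two sides; what is compared throughout is the reaction energy at B3LYP-D3(BJ)/def2-SVP in the gas phase; a difference of 1.0 kcal/mol or less is too close to call; above that, the lower reaction energy is the more negative or less positive one; the four numbers rest on the structures optimised at B3LYP-D3(BJ)/def2-SVP, on which the harmonic frequencies are computed at the same level; free energy is meant at 298.15 K, with each molecule as an ideal gas at 1 atm; where two molecules become one, the free motion of two is traded for vibration in one, and the entropy so lost puts the reaction energy in free energy above the electronic one. The reaction energies in electronic energy are -31.2 kcal/mol (the cyclopropyl member) and -35.1 kcal/mol (the tert-butyl member); the difference comes to 3.9 kcal/mol, and the lower value belongs to the tert-butyl member. The cyclopropyl member's reaction energy in free energy amounts to -14.0 kcal/mol, the tert-butyl member's to -17.1 kcal/mol: the tert-butyl member is lower in reaction energy by 3.1 kcal/mol. The tert-butyl member's reaction energy less the cyclopropyl member's equals the energy of an exchange on paper, in which the tert-butyl member's reaction runs forwards and the cyclopropyl member's backwards. The step from electronic energy to free energy changes the reaction energy of the cyclopropyl member by +17.2 kcal/mol and that of the tert-butyl member by +18.0 kcal/mol; with its sign, the difference is -3.9 kcal/mol before and -3.1 kcal/mol after the change, 0.8 kcal/mol apart. Within the class (132 counted pairs from 150 reactions), by size, reaction energies shift by 17.9 kcal/mol in the median and differences change by 0.4 kcal/mol; eight in ten differences change by no more than 0.8 kcal/mol; for the 92 pairs that can be ranked in electronic energy, the ranking in free energy is the same in 81, reversed in none and too close to call in 11; that count includes this pair. Looking ahead to the next pair of this class, carry the difference in electronic energy over unchanged; eight times out of ten the difference in free energy lies within 0.8 kcal/mol of that; the lower member stays the lower in 81 of 92 pairs that can be ranked; for a single reaction energy the median shift is 17.9 kcal/mol, two times the difference's 0.4 kcal/mol or more; agreement between the two settings is counted; the accuracy of the harmonic treatment is a separate matter. In this pair the difference changes by 0.8 kcal/mol, within the rule's 0.8 kcal/mol; the tert-butyl member stays the lower member, in electronic energy and in free energy.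

How often such an estimate holds was counted on some computed cases of the class; for further cases it may hold less often.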